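Cyclopropyl member: `C1CC1/[CH:2]=[CH:4]/[CH:3]=[CH2:5].FC[CH:9]=[O:6]>>FC[C@H:9]1[CH2:5][CH:3]=[CH:4][C@@H:2](C2CC2)[O:6]1`

Hydrogen member: `[CH2:5]=[CH:3][CH:4]=[CH2:2].FC[CH:9]=[O:6]>>FC[C@@H:9]1[CH2:5][CH:3]=[CH:4][CH2:2][O:6]1`

The two reactions shown share their class: either one, taken from left to right as drawn, is a hetero-Diels-Alder reaction of a diene with a heterodienophile.

Same in both: the left-hand side holds fluoroacetaldehyde, with its carbon-oxygen double bond C9-O6, beside a four-carbon diene chain running C2, C4, C3, C5, with double bonds at C2-C4 and C3-C5. The right-hand side of each member is one molecule, a six-membered ring made of O6, C9, C5, C3, C4 and C2, with the fluoromethyl group on C9.

Two bonds form: C5-C9 and C2-O6. C9-O6 drops to a single bond, C5-C3 drops to a single bond, C4-C2 drops to a single bond, and C3-C4 rises to a double bond.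

The one changed group sits on C2: a cyclopropyl ring in the cyclopropyl member, a hydrogen in the hydrogen member. C2 is itself an atom whose bonds change, which puts the group directly on such an atom on both sides: on the left on the diene end bonded to C4, on the right on the ring carbon bonded to O6 and C4. In the hydrogen member C2 is a methylene carbon on both sides. The right-hand side of the cyclopropyl member has two drawn stereocentres, C9 and C2; that of the hydrogen member has one, C9.

Both reaction energies are defined alike: the difference between the separate, relaxed molecules of the two sides, with the left-hand side subtracted; which member has the lower, that is the more negative, reaction energy is said only for differences above 1.0 kcal/mol; the structures of reactants and products were optimised once, at B3LYP-D3(BJ)/def2-SVP, and their harmonic frequencies come from that level too; the level B3LYP-D3(BJ)/def2-SVP and the gas phase are common to the four reaction energies; in the zero-point-corrected energy each molecule's electronic energy is raised by the zero-point energy of its harmonic vibrations.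

The reaction energies in electronic energy are -28.7 kcal/mol (the cyclopropyl member) and -30.0 kcal/mol (the hydrogen member); the two differ by 1.3 kcal/mol, with the hydrogen member the lower.

For the reaction energy in the zero-point-corrected energy the calculation returns -23.0 kcal/mol for the cyclopropyl member and -24.0 kcal/mol for the hydrogen member: a difference of 1.0 kcal/mol, too close to call.

The difference, the hydrogen member's reaction energy less the cyclopropyl member's, is what a formal exchange would cost or give: the hydrogen member's reaction forwards together with the cyclopropyl member's backwards.

Between electronic energy and the zero-point-corrected energy the shifts in reaction energy are +5.7 kcal/mol for the cyclopropyl member, +6.0 kcal/mol for the hydrogen member; the difference was -1.3 kcal/mol and becomes -1.0 kcal/mol: a change of 0.3 kcal/mol.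

Within the class (1,373 counted pairs from 1,245 reactions), signs aside, the median is 5.4 kcal/mol for a reaction energy's shift and 0.2 kcal/mol for a difference's change, and 0.4 kcal/mol bounds the change in eight pairs out of ten; of 977 pairs with a lower member in electronic energy, that member is still the lower in the zero-point-corrected energy in 948, the other one in none, and the call is too close in 29; this pair is one of the pairs counted for the class.

In the case of one more pair from this class, estimate the difference in the zero-point-corrected energy by the one in electronic energy; eight times out of ten the two lie within 0.4 kcal/mol; the ranking is kept in 948 of 977 ranked pairs; a difference changes by 0.2 kcal/mol in the median, a reaction energy on its own shifts by 5.4 kcal/mol: at least twice as much; the counts compare one setting with the other and give no verdict on the harmonic treatment.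

For this pair the rule is off by 0.3 kcal/mol, a miss within the 0.4 kcal/mol that covers eight pairs in ten; in electronic energy the lower reaction energy belongs to the hydrogen member; in the zero-point-corrected energy the call is too close.

How often such an estimate holds was counted on some computed cases of the class; for further cases it may hold less often.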